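Which bonds must be made and broken in `[CH:6]#[N+:1][NH-:8].CNC(=O)[CH:9]=[CH2:5]>>CNC(=O)[C@@H:9]1[NH:8][N:1]=[CH:6][CH2:5]1`, and what barrier does this step carry? As drawn, from left to right, this step is a 1,3-dipolar cycloaddition of a nitrile imine to an alkene.

Two bonds form, C6-C5 and N8-C9, and no bond breaks outright. C6-N1 drops to a double bond, and C5-C9 drops to a single bond. N1-N8 is drawn as a single bond on both sides of the arrow.

The nitrile imine `[CH:6]#[N+:1][NH-:8]` is the parent of its kind, with a hydrogen at each end and no other substituent. C6 bears one hydrogen and is triply bonded to N1. N1 bears the formal positive charge and no hydrogen, and N8 bears one hydrogen and the formal negative charge.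

The alkene `[CH2:5]=[CH:9]C(=O)NC` is a secondary amide of acrylic acid. C5 is its methylene end, with two hydrogens. C9 bears one hydrogen and the carbonyl carbon of the amide group, whose nitrogen carries one hydrogen and a methyl group.

The two new bonds pair the ends in one particular way: C5, the methylene end, is joined to C6, and C9, the carbon with the amide group, is joined to N8. At the transition state, where the amide carbonyl group is s-trans to the C5-C9 double bond, the reacting atoms form a ring of five atoms.

The product `CNC(=O)[C@H:9]1[CH2:5][CH:6]=[N:1][NH:8]1` holds a new ring of five atoms, closed by C6-C5 and N8-C9. Its formal charges are gone, C9 is a stereocentre bearing the amide group, and the ring nitrogen N8 keeps its hydrogen.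

Gas phase, electronic energies, barriers from the separated molecules; the geometries come from B3LYP-D3(BJ)/def2-SVP. At B3LYP-D3(BJ)/def2-SVP this step's barrier is 2.9 kcal/mol, at B3LYP-D3(BJ)/def2-TZVP 5.0 kcal/mol: a move by +2.1 kcal/mol. Over 173 steps of the class, computed alike, that change has a median of +2.6 kcal/mol; its middle eight tenths run from +2.1 kcal/mol to +3.9 kcal/mol: this step lies at the lower edge of that span. What to allow for on a next step of this class computed alike: 1.3 kcal/mol around the barrier at B3LYP-D3(BJ)/def2-SVP with the class's median added, as in eight of ten or more of these steps. On this step itself 2.9 kcal/mol with the median added gives 5.5 kcal/mol, 0.5 kcal/mol from the 5.0 kcal/mol at B3LYP-D3(BJ)/def2-TZVP: within that allowance; taken as it is, the barrier at B3LYP-D3(BJ)/def2-SVP misses that at B3LYP-D3(BJ)/def2-TZVP by 2.1 kcal/mol; this step is itself among the 173 steps counted.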